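What could the forecaster see? Structures, the bonds that change, the level and the medium; every number of the calculation stayed hidden from it. The reaction as drawn is `COC[NH2+:4][BH3-:3].C[C:5](C(F)F)=[O:1]>>COC[NH:4][BH2:3].C[C@H:5](C(F)F)[OH:1]`. The step drawn here, read from left to right, is a transfer of two hydrogens from an amine borane to a carbonyl group. Partner A is `[BH3-:3][NH2+:4]COC`, which bears B3, N4, H4 and H3, and partner B is `C[C:5](=[O:1])C(F)F`, which bears O1 and C5. Read from the drawing, H3 leaves B3 for C5 and H4 leaves N4 for O1. Two bonds form, H4-O1 and H3-C5, and two break, H4-N4 and B3-H3, while C5-O1 drops to a single bond. C5 bears a methyl group and a difluoromethyl group, and N4 bears a methoxymethyl group.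

What can be judged from these drawings alone? The forecaster reasoned that the two fluorines would pull electron density from C5 and would lower the barrier. It expected the effects of the methoxymethyl group to cancel roughly. The forecaster thought that bringing two molecules together would add an entropy penalty to the free energy. And the saddle point? The forecaster reasoned that the oxygen would turn basic enough to pull the proton only once negative charge had built up on it. It expected the hydride to run ahead of the proton. H3-C5 should still be long at the transition state, and H4-N4 should have stretched hardly at all. The forecaster concluded that the transition state would lie early on the path.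

Before a height can mean anything, the ground has to be fixed: unless something else is named, barriers are counted from the separated molecules and given in free energy (harmonic, 1 atm), in the gas phase, at ωB97M-V/def2-TZVP//B3LYP-D3(BJ)/def2-SVP. How high is the climb, and how much does its height depend on the method? On the geometries optimised at B3LYP-D3(BJ)/def2-SVP, the saddle point's and those of the minima on both sides, the barrier in free energy (harmonic, 1 atm) above the separated molecules in the gas phase comes to 7.7 kcal/mol at B3LYP-D3(BJ)/def2-SVP, 10.2 kcal/mol at B3LYP-D3(BJ)/6-31G(d), 14.1 kcal/mol at B3LYP-D3(BJ)/def2-TZVP, 11.2 kcal/mol at PBE0-D3(BJ)/def2-TZVP and 16.0 kcal/mol at ωB97M-V/def2-TZVP. The blind forecast of 22.0 kcal/mol for the barrier in free energy (harmonic, 1 atm) above the separated molecules at ωB97M-V/def2-TZVP//B3LYP-D3(BJ)/def2-SVP in the gas phase lies 6.0 kcal/mol over the calculated value. And where do the products lie? The step carries a reaction energy that comes to -23.1 kcal/mol between the separate, relaxed molecules of the two sides, in free energy (harmonic, 1 atm) at ωB97M-V/def2-TZVP//B3LYP-D3(BJ)/def2-SVP in the gas phase. In how many stages does the path run? The path runs in one stage.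

Now the geometry, bond by bond. The new bond to the carbonyl carbon ends at an H3-C5 distance of 1.11 Å at the product end of the path, and the saddle point shows an H3-C5 distance of 1.38 Å at the transition state. The forecast of 1.45 Å for H3-C5 is 0.07 Å longer than the calculated value and counts as a hit. On the nitrogen side, the path starts from an H4-N4 distance of 1.03 Å at the reactant end of the path and reaches an H4-N4 distance of 1.11 Å at the transition state. The forecast of 1.10 Å for H4-N4 is 0.01 Å shorter than the calculated value and counts as a hit. The remaining two bonds stand in the optimised structure at an H4-O1 distance of 1.44 Å and a B3-H3 distance of 1.37 Å.

Lengths alone leave open which way the electrons travel, so the orbitals come next. The gap from the HOMO of partner A to the LUMO of partner B at B3LYP-D3(BJ)/def2-SVP, 6.0 eV, is smaller than the gap from the HOMO of partner B to the LUMO of partner A at B3LYP-D3(BJ)/def2-SVP, 7.9 eV. A measure of charge has to be agreed on as well: by bond order is meant the Wiberg bond order in the IAO basis, by charge the IAO charge, at B3LYP-D3(BJ)/def2-SVP. With that settled, partner A has given up 0.30 e of charge at the transition state, and partner B has taken up 0.30 e of charge at the transition state. What does it cost to bend the molecules into this geometry? The electronic distortion energy of partner A at B3LYP-D3(BJ)/def2-SVP in the gas phase, 17.1 kcal/mol, and that of partner B, 17.2 kcal/mol, are about the same. Against that cost stands an electronic interaction energy of -40.9 kcal/mol between the two distorted partners at the transition state at B3LYP-D3(BJ)/def2-SVP in the gas phase.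

One question is left: how far has each bond come at the saddle point? The structure carries C5-O1 with a bond order of 1.37 at the transition state and B3-N4 with a bond order of 0.89. For the hydrogen on boron, B3-H3 has made 47% of its change in bond order, and H3-C5 has made 45% of its change in bond order. For the hydrogen on nitrogen, H4-N4 has made 24% of its change in bond order, and H4-O1 has made 26% of its change in bond order. Over all four, the four forming and breaking bonds have made 36% of their change in bond order on average. The blind forecast that the transition state would be early holds: this is an early transition state.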